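`C=C/[CH:5]=[N+:9](/C)[O-:3].C[C:7]#[CH:8]`

The bonds of this reaction change in a ring of five reacting atoms at the saddle point, O3, N9, C5, C8 and C7, and the reaction as drawn is `C=C/[CH:5]=[N+:9](/C)[O-:3].C[C:7]#[CH:8]>>C=C[C@@H:5]1[N:9](C)[O:3][C:7](C)=[CH:8]1`. As drawn, from left to right, this step is a 1,3-dipolar cycloaddition of a nitrone to an alkyne.

The nitrone `C=C/[CH:5]=[N+:9](/C)[O-:3]` supplies the chain C5, N9, O3. C5 bears one hydrogen and a vinyl group, and a double bond joins it to N9. N9 bears a methyl group and the formal positive charge. O3 is bonded to N9 alone and bears the formal negative charge. The alkyne `C[C:7]#[CH:8]` is propyne, and it supplies two atoms joined by a triple bond: C7, the internal carbon, bears a methyl group, and C8, the terminal carbon, bears one hydrogen. The reacting ends of the nitrone chain are thus C5 and O3, and those of the alkyne are C8 and C7.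

Two bonds form. C5-C8 joins the carbon end of the nitrone to the terminal alkyne carbon, and O3-C7 joins the oxygen to the methyl-bearing alkyne carbon. C5-N9 drops to a single bond. C8-C7 drops to a double bond. N9-O3 is drawn as a single bond on both sides of the arrow. The vinyl group on C5 and the two methyl groups appear unchanged in the product.

The product `C=C[C@@H:5]1[N:9](C)[O:3][C:7](C)=[CH:8]1` is a neutral molecule with a new five-membered ring, in which oxygen and nitrogen are neighbours and C7 and C8 share the one ring double bond. C5 is now a stereocentre, bearing its hydrogen and its vinyl group, and it is drawn in a single configuration.

In this class two molecules meet at the saddle point; level, geometries and harmonic frequencies: B3LYP-D3(BJ)/def2-SVP; ideal gases, 298.15 K, 1 atm each; barriers count from the separated molecules. The Gibbs free energy of activation is the electronic barrier plus the changes in zero-point energy and thermal enthalpy, plus the entropy term, which is minus the temperature times the change in entropy. 11.7 kcal/mol in electronic energy, 24.2 kcal/mol in free energy: a correction of +12.5 kcal/mol. The entropy term alone comes to +12.1 kcal/mol: at the saddle point two molecules move as one unit, and free motion has turned into vibration. Over 201 counted reactions of the class: a median of +13.1 kcal/mol, +12.0 kcal/mol to +14.2 kcal/mol for four in five; here it lies inside that range. For a further reaction of the class: its electronic barrier plus 13.1 kcal/mol, margin 1.1 kcal/mol: enough in at least four of five counted reactions. Here: 24.8 kcal/mol by the sum, 24.2 kcal/mol by the calculation: 0.6 kcal/mol apart, inside the margin.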